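`C[CH:4]=[N+:8]=[N-:6].CC(C)(C)O/[CH:1]=[CH:5]/C`

Let us begin with the ring of five atoms in which the bonds change, and walk round it on the board: C1, C5, C4, N8, N6, and back to C1. Three of these atoms come from one molecule and two from the other. Here is the reaction as drawn: `C[CH:4]=[N+:8]=[N-:6].CC(C)(C)O/[CH:1]=[CH:5]/C>>CC(C)(C)O[C@@H:1]1[N:6]=[N:8][C@@H:4](C)[C@H:5]1C`. The diazo compound `C[CH:4]=[N+:8]=[N-:6]` supplies C4, N8 and N6 in a row; C4 carries a methyl group and one hydrogen, N8 bears the formal positive charge, and N6 bears the formal negative charge. The alkene `CC(C)(C)O/[CH:1]=[CH:5]/C` supplies C1 and C5, joined by a double bond; C1 carries one hydrogen and the oxygen that bears the tert-butyl group, and C5 carries a methyl group and one hydrogen.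

The step drawn here, read from left to right, is a 1,3-dipolar cycloaddition of a diazo compound to an alkene.

Reading across the arrow, we count what must happen. Two bonds form, C4-C5 and N6-C1. C5-C1 drops to a single bond, and C4-N8 drops to a single bond. In the drawn product `CC(C)(C)O[C@@H:1]1[N:6]=[N:8][C@@H:4](C)[C@H:5]1C`, N6 and N8 are joined by a double bond, C1 keeps its oxygen, and the methyl groups stay on C4 and C5. C1 and C4 are linked through C5 on one side and through N6 and N8 on the other, so the drawn product holds a five-membered ring.

Two conventions go on the board. Energies are given in electronic energy at B3LYP-D3(BJ)/def2-SVP in the gas phase and a barrier is counted from the complex of the two partners, unless something else is named. Bond orders are Wiberg bond orders in the IAO basis.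

In the calculation, the path runs in one stage. We now follow the atoms from the reactant end. Where on the path does the transition state lie? 34% of the stretch of the path in which the bonds change lies before the transition state. At that point we look at the two pairs of atoms that are to be joined, C4 with C5 and N6 with C1. 34% of the way along the stretch of the path in which the bonds change, the electronic energy at B3LYP-D3(BJ)/def2-SVP in the gas phase lies 20.5 kcal/mol above the complex of the two partners; C4-C5 measures 2.22 Å (bond order 0.35), N6-C1 measures 2.35 Å (0.27). How far have the bond changes come there, judged by the bonds themselves? Judged by how far the bond changes have come at the transition state, 32% on average (under 40% early, over 60% late), the transition state is early; the per cent of the stretch says where it lies on the way, which is another measure.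

How high does this saddle point stand? The calculation gives a 20.5 kcal/mol barrier above the complex of the two partners, in electronic energy at B3LYP-D3(BJ)/def2-SVP in the gas phase. Beside it we set a 22.2 kcal/mol barrier above the complex of the two partners, in electronic energy at ωB97M-V/def2-TZVP//B3LYP-D3(BJ)/def2-SVP in the gas phase.

Then we return to the same two pairs of atoms, C4 with C5 and N6 with C1. 98% of the way along the stretch of the path in which the bonds change, the electronic energy at B3LYP-D3(BJ)/def2-SVP in the gas phase lies 20.5 kcal/mol below the complex of the two partners; C4-C5 measures 1.57 Å (bond order 0.96), N6-C1 measures 1.69 Å (0.83). At 98% of that stretch the path is not yet at its end: the energy there lies 6.0 kcal/mol above the minimum at the product end of the path. The step has a reaction energy that comes to -26.5 kcal/mol between the minima at the two ends of the path, in electronic energy at B3LYP-D3(BJ)/def2-SVP in the gas phase. This step's reaction energy is better taken from ωB97M-V/def2-TZVP, which on the same geometries gives -35.5 kcal/mol.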